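`C[C@@:3]1(C(F)F)[CH:6]=[CH:8][O:7]1>>C/[C:3](C(F)F)=[CH:6]/[CH:8]=[O:7]`

`C[C@@:3]1(c2ccccn2)[CH:6]=[CH:8][O:7]1>>C/[C:3](c1ccccn1)=[CH:6]/[CH:8]=[O:7]`

The pair shown is made of two reactions of a single class: from left to right as drawn, a four-electron ring opening of a 2H-oxete each time.

The difluoromethyl member and the 2-pyridyl member share one skeleton. On the left-hand side of each stands a single molecule built on a four-membered ring of three carbons and one oxygen, with a methyl group and the varied group on the ring carbon bonded to the oxygen. On the right-hand side of each stands a single open-chain unsaturated aldehyde, and the four-membered ring is gone.

The bond changes are common to both members. The O7-C3 bond breaks. The O7-C8 bond rises to a double bond, which makes C8 the aldehyde carbon. The C6-C3 bond rises to a double bond, and the C8-C6 bond drops to a single bond. No bond on the right-hand side joins two atoms that are unconnected on the left-hand side.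

The one group that is changed stands on C3. The difluoromethyl member has a difluoromethyl group there, attached through its carbon; the 2-pyridyl member has a pyridine ring, attached through the ring carbon next to the ring nitrogen. On the left-hand side this group sits on a ring atom, C3, which also holds O7. On the right-hand side it sits on C3 again, at one end of the double bond to C6.

Two reaction energies within 1.0 kcal/mol of each other are too close to call; otherwise the more negative one is named as the lower; both reaction energies are defined alike: the difference between the reactant and the product, each at its lowest located minimum, with the left-hand side subtracted; the structures of reactants and products were optimised once, at B3LYP-D3(BJ)/def2-SVP, and both levels use them; gas phase and electronic energy are common to the four reaction energies.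

At B3LYP/def2-SVP the reaction energy of the difluoromethyl member is -24.9 kcal/mol and that of the 2-pyridyl member -26.1 kcal/mol, so that the 2-pyridyl member lies 1.2 kcal/mol lower.

The difluoromethyl member has a reaction energy of -24.9 kcal/mol at B3LYP-D3(BJ)/def2-SVP, the 2-pyridyl member one of -26.2 kcal/mol, so that the 2-pyridyl member lies 1.3 kcal/mol lower.

The difference, the 2-pyridyl member's reaction energy less the difluoromethyl member's, is itself a reaction energy: that of a formal exchange, the 2-pyridyl member's reaction run forwards and the difluoromethyl member's run backwards.

Putting B3LYP-D3(BJ)/def2-SVP in place of B3LYP/def2-SVP shifts the difluoromethyl member's reaction energy by 0.0 kcal/mol and the 2-pyridyl member's by -0.1 kcal/mol; with its sign, the difference is -1.2 kcal/mol before and -1.3 kcal/mol after the change, 0.1 kcal/mol apart.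

For 368 pairs from 264 reactions of the class, the median sizes are 0.6 kcal/mol for the shift of a reaction energy and 0.3 kcal/mol for the change of a difference; in eight pairs out of ten the change stays at 0.6 kcal/mol or less; for the 310 pairs that can be ranked at B3LYP/def2-SVP, the ranking at B3LYP-D3(BJ)/def2-SVP is the same in 297, reversed in none and too close to call in 13; that count includes this pair.

Given a further pair from this class, carry the difference at B3LYP/def2-SVP over unchanged; eight times out of ten the difference at B3LYP-D3(BJ)/def2-SVP lies within 0.6 kcal/mol of that; the ranking is kept in 297 of 310 ranked pairs; single reaction energies are shifted at least twice as much, 0.6 kcal/mol against 0.3 kcal/mol in the median; the accuracy of either level is not what these counts test.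

Held against that rule, this pair's difference changes by 0.1 kcal/mol, within the rule's 0.6 kcal/mol; the 2-pyridyl member stays the lower member, at B3LYP/def2-SVP and at B3LYP-D3(BJ)/def2-SVP.

How often such an estimate holds was counted on some computed cases of the class; for further cases it may hold less often.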